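`C[C@H:3]1[NH:9][C@H:4]1C=O`

A: Start with the bonds. C3-C4 breaks, C4-H4 breaks, and C3-H4 forms. The reactant is `C[C@H:3]1[NH:9][C@H:4]1C=O`, a three-membered ring of C3, C4 and N9, with a methyl group on C3 and an aldehyde group on C4.

B: And the product?

A: It is `C[CH2:3][NH:9][C+:4]=C[O-]`, an open chain. C3 has become the methylene carbon of an ethyl group on N9. C4 keeps N9 and the former aldehyde carbon as neighbours, and is drawn with a positive charge beside a negatively charged oxygen.

B: So H4 shifts from C4 to the neighbouring carbon while the ring bond between these two carbons opens. Which atoms make up the ring at the saddle point?

A: Three of the four named atoms form a ring there, and a bond that changes lies outside it.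

B: Then the questions. How high is the barrier for such a hydrogen shift with ring opening? How does the number differ when other levels are applied as single points to the saddle point and the minima on both sides?

A: The convention comes before any energy: barriers are counted from the minimum at the reactant end of the path; unless something else is named they are given in electronic energy, in the gas phase, at B3LYP-D3(BJ)/def2-SVP.

B: Begin with the level at which the geometries were optimised.

A: For this step the calculation finds a barrier of 66.4 kcal/mol in electronic energy above the minimum at the reactant end of the path at B3LYP-D3(BJ)/def2-SVP in the gas phase. The open-chain product lies at a reaction energy of 19.4 kcal/mol in electronic energy between the minima at the two ends of the path at B3LYP-D3(BJ)/def2-SVP in the gas phase.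

B: Next the level of the same name that lacks the dispersion term.

A: There the single points yield a barrier of 67.1 kcal/mol in electronic energy above the minimum at the reactant end of the path at B3LYP/def2-SVP//B3LYP-D3(BJ)/def2-SVP in the gas phase. As for the shift, set against B3LYP-D3(BJ)/def2-SVP, B3LYP/def2-SVP//B3LYP-D3(BJ)/def2-SVP moves the barrier, counted from the minimum at the reactant end of the path, by 0.7 kcal/mol, which counts as about the same, both in electronic energy in the gas phase. Between the two minima this level has a reaction energy of 19.5 kcal/mol in electronic energy between the minima at the two ends of the path at B3LYP/def2-SVP//B3LYP-D3(BJ)/def2-SVP in the gas phase.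

B: And the remaining level, with another functional and another basis set?

A: Its single points come to a barrier of 68.0 kcal/mol in electronic energy above the minimum at the reactant end of the path at M06-2X/def2-TZVP//B3LYP-D3(BJ)/def2-SVP in the gas phase, and for the product side a reaction energy of 24.9 kcal/mol in electronic energy between the minima at the two ends of the path at M06-2X/def2-TZVP//B3LYP-D3(BJ)/def2-SVP in the gas phase.

B: What is the shift of the barrier against the geometry's own level?

A: Here, set against B3LYP-D3(BJ)/def2-SVP, M06-2X/def2-TZVP//B3LYP-D3(BJ)/def2-SVP raises the barrier, counted from the minimum at the reactant end of the path, by 1.6 kcal/mol, both in electronic energy in the gas phase.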